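In `FC(F)(F)[C:3]([CH:5]=[CH2:7])=[CH2:4].Fc1ccc(C[CH:9]=[O:6])cc1>>Fc1ccc(C[C@@H:9]2[CH2:4][C:3](C(F)(F)F)=[CH:5][CH2:7][O:6]2)cc1` the trifluoromethyl group sits on C3, next to the methylene end C4, and the other end of the diene, the methylene C7, has C5 beside it, which bears a hydrogen. On the other partner, C9 carries O6, a hydrogen and a methylene that leads to a fluorinated benzene ring.

The step drawn here, read from left to right, is a hetero-Diels-Alder reaction of a diene with a heterodienophile.

Which bonds change? C4-C9 forms and C7-O6 forms, and the product has a six-membered ring. C9-O6 drops to a single bond, C4-C3 and C5-C7 drop to single bonds, and C3-C5 rises to a double bond. At the saddle point the reacting atoms form a ring of six atoms, and the transition state is exo.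

How high is that saddle point, and how far does the number differ from level to level? The saddle point and the minima on both sides were optimised at B3LYP-D3(BJ)/def2-SVP, and each other level here is a single point on those geometries. The level is B3LYP-D3(BJ)/def2-SVP in the gas phase, the energies are given in electronic energy and a barrier is counted from the separated molecules, unless something else is named. The calculation gives a barrier of 17.2 kcal/mol at B3LYP-D3(BJ)/def2-SVP in the gas phase, in electronic energy, above the separated molecules. For the step as a whole it finds a reaction energy of -32.2 kcal/mol at B3LYP-D3(BJ)/def2-SVP in the gas phase, in electronic energy, between the separate, relaxed molecules of the two sides.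

What do these two numbers become with B3LYP-D3(BJ)/def2-TZVP? The saddle point now comes out with a barrier of 21.9 kcal/mol at B3LYP-D3(BJ)/def2-TZVP//B3LYP-D3(BJ)/def2-SVP in the gas phase, in electronic energy, above the separated molecules. The step as a whole has a reaction energy of -24.6 kcal/mol at B3LYP-D3(BJ)/def2-TZVP//B3LYP-D3(BJ)/def2-SVP in the gas phase, in electronic energy, between the separate, relaxed molecules of the two sides. Going from B3LYP-D3(BJ)/def2-SVP to B3LYP-D3(BJ)/def2-TZVP//B3LYP-D3(BJ)/def2-SVP, in electronic energy in the gas phase, raises the barrier, counted from the separated molecules, by 4.7 kcal/mol.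

Which numbers belong to PBE0-D3(BJ)/def2-SVP, with the basis set of the optimisation? This single point yields a barrier of 15.4 kcal/mol at PBE0-D3(BJ)/def2-SVP//B3LYP-D3(BJ)/def2-SVP in the gas phase, in electronic energy, above the separated molecules. For the step as a whole it yields a reaction energy of -40.9 kcal/mol at PBE0-D3(BJ)/def2-SVP//B3LYP-D3(BJ)/def2-SVP in the gas phase, in electronic energy, between the separate, relaxed molecules of the two sides. Going from B3LYP-D3(BJ)/def2-SVP to PBE0-D3(BJ)/def2-SVP//B3LYP-D3(BJ)/def2-SVP, in electronic energy in the gas phase, lowers the barrier, counted from the separated molecules, by 1.8 kcal/mol.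

And with PBE0-D3(BJ)/def2-TZVP? The saddle point comes out with a barrier of 18.9 kcal/mol at PBE0-D3(BJ)/def2-TZVP//B3LYP-D3(BJ)/def2-SVP in the gas phase, in electronic energy, above the separated molecules. The two sides of the step are set apart by a reaction energy of -34.9 kcal/mol at PBE0-D3(BJ)/def2-TZVP//B3LYP-D3(BJ)/def2-SVP in the gas phase, in electronic energy, between the separate, relaxed molecules of the two sides. Going from B3LYP-D3(BJ)/def2-SVP to PBE0-D3(BJ)/def2-TZVP//B3LYP-D3(BJ)/def2-SVP, in electronic energy in the gas phase, raises the barrier, counted from the separated molecules, by 1.7 kcal/mol.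

Two levels remain, and the first is ωB97M-V/def2-TZVP. What does it give? The calculation arrives at a barrier of 24.0 kcal/mol at ωB97M-V/def2-TZVP//B3LYP-D3(BJ)/def2-SVP in the gas phase, in electronic energy, above the separated molecules. The step as a whole comes to a reaction energy of -31.8 kcal/mol at ωB97M-V/def2-TZVP//B3LYP-D3(BJ)/def2-SVP in the gas phase, in electronic energy, between the separate, relaxed molecules of the two sides. Going from B3LYP-D3(BJ)/def2-SVP to ωB97M-V/def2-TZVP//B3LYP-D3(BJ)/def2-SVP, in electronic energy in the gas phase, raises the barrier, counted from the separated molecules, by 6.8 kcal/mol.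

What, finally, does ωB97X-D/6-311+G(d,p) give? This single point yields a barrier of 23.4 kcal/mol at ωB97X-D/6-311+G(d,p)//B3LYP-D3(BJ)/def2-SVP in the gas phase, in electronic energy, above the separated molecules. For the step as a whole there is a reaction energy of -31.9 kcal/mol at ωB97X-D/6-311+G(d,p)//B3LYP-D3(BJ)/def2-SVP in the gas phase, in electronic energy, between the separate, relaxed molecules of the two sides. Going from B3LYP-D3(BJ)/def2-SVP to ωB97X-D/6-311+G(d,p)//B3LYP-D3(BJ)/def2-SVP, in electronic energy in the gas phase, raises the barrier, counted from the separated molecules, by 6.2 kcal/mol.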